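Which bonds does the step below make and break, what is each molecule on its two sides, and what sits at its reacting atoms?

In `COC(=O)C[C:9]#[N+:5][S-:1].c1cc([C:6]#[CH:2])ccn1>>COC(=O)C[c:9]1[n:5][s:1][c:6](-c2ccncc2)[cH:2]1` the bonds to be made are C9-C2 and S1-C6, and no bond has to be broken outright. The step drawn here, read from left to right, is a 1,3-dipolar cycloaddition of a nitrile sulfide to an alkyne. C9-N5 and C2-C6 are each drawn as triple bonds on the reactant side and stand as ring bonds on the product side. No pair of atoms bonded on the reactant side is parted on the product side.

The nitrile sulfide `COC(=O)C[C:9]#[N+:5][S-:1]` is an open chain: a methyl ester whose carbonyl carbon is joined to a methylene group, and that methylene group is joined to C9. C9 is triply bonded to N5, which bears the formal positive charge. N5 is singly bonded to S1, which bears the formal negative charge and has no further neighbour.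

The alkyne `[CH:2]#[C:6]c1ccncc1` is a pyridine ring with an ethynyl group on the ring carbon para to the ring nitrogen. Of the two alkyne carbons, C6 is joined to the pyridine ring and C2 bears a hydrogen.

The product `COC(=O)C[c:9]1[cH:2][c:6](-c2ccncc2)[s:1][n:5]1` is an isothiazole, a five-membered ring of three carbons, one nitrogen and one sulfur, and it carries no formal charge. Its ring runs C9, N5, S1, C6, C2 and closes at the new bond C9-C2. The methylene group with its ester stands on C9, next to N5; the pyridine ring stands on C6, next to S1; and C2, between C9 and C6, bears the hydrogen.

Both levels are run on one set of geometries, from B3LYP-D3(BJ)/def2-SVP; electronic energies in the gas phase are used throughout; reaction energies are differences between the separate, relaxed molecules of the two sides. From B3LYP/def2-SVP to B3LYP-D3(BJ)/def2-SVP this step's reaction energy goes from -76.4 kcal/mol to -84.6 kcal/mol; the shift is -8.2 kcal/mol. Over 396 counted steps of this class, the shift has a median of -8.8 kcal/mol, eight of ten from -10.6 kcal/mol to -7.0 kcal/mol; this step is among those counted and lies inside that span. With a further step of this class in hand, the reaction energy at B3LYP-D3(BJ)/def2-SVP is estimated as the one at B3LYP/def2-SVP less 8.8 kcal/mol, usually to within 1.8 kcal/mol, as far as that span reaches from the median; such a margin covers the move from one level to the other and says nothing of the error left at the second. For this step the rule yields -76.4 kcal/mol less 8.8 kcal/mol, that is -85.2 kcal/mol, against -84.6 kcal/mol at B3LYP-D3(BJ)/def2-SVP, 0.6 kcal/mol away, inside the margin.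

How often such an estimate holds was counted on some computed cases of the class; for further cases it may hold less often.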